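`CO[C:9]([CH:5]=[CH2:7])=[CH2:1].COC(=O)[C:4](Cl)=[CH2:8]>>COC(=O)[C@:4]1(Cl)[CH2:1][C:9](OC)=[CH:5][CH2:7][CH2:8]1`

`C[C:9]([CH:5]=[CH2:7])=[CH2:1].COC(=O)[C:4](Cl)=[CH2:8]>>COC(=O)[C@@:4]1(Cl)[CH2:1][C:9](C)=[CH:5][CH2:7][CH2:8]1`

The two reactions shown share their class: either one, taken from left to right as drawn, is a Diels-Alder reaction.

The methoxy member has a methoxy group on C9 where the methyl member has a methyl group, and this is the single change between the two structures. On the left-hand side of each reaction stand two molecules: a diene with the double bonds C9-C1 and C7-C5, joined through C5-C9, and an alkene with the double bond C8-C4, which bears chlorine and the ester group on C4. On the right-hand side stands one molecule, built on a six-membered ring that runs through C1, C9, C5, C7, C8 and C4. Two bonds form, C7-C8 and C1-C4. C9-C1, C7-C5 and C8-C4 each drop to a single bond, and C5-C9 rises to a double bond. On the left-hand side the changed group sits on C9, an inner carbon of the diene. On the right-hand side it sits on the same atom, now a ring carbon at one end of the double bond C5-C9. C9 is an end of neither new bond. It stands next to C1, an end of C1-C4, and C7, an end of C7-C8, lies two bonds from it through C5.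

Reactants and products keep the structures optimised at B3LYP-D3(BJ)/def2-SVP, where their harmonic frequencies are computed as well; lower means further towards the negative; at 1.0 kcal/mol or less apart, two reaction energies are too close to call; one definition serves both members: right-hand side less left-hand side, taken between the separate, relaxed molecules of the two sides; what is compared throughout is the reaction energy at B3LYP-D3(BJ)/def2-SVP in the gas phase; free energy is meant at 298.15 K, with each molecule as an ideal gas at 1 atm; both reactions join two molecules into one; the entropy lost with the free motion of two molecules enters only the free energy, with a plus sign.

In electronic energy, -49.4 kcal/mol is computed as the reaction energy of the methoxy member, -50.1 kcal/mol as that of the methyl member; with a difference of 0.7 kcal/mol no lower member is named.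

The reaction energies in free energy are -30.0 kcal/mol (the methoxy member) and -31.1 kcal/mol (the methyl member): a difference of 1.1 kcal/mol, and the methyl member lies lower.

The difference, the methyl member's reaction energy less the methoxy member's, is what a formal exchange would cost or give: the methyl member's reaction forwards together with the methoxy member's backwards.

The methoxy member's reaction energy shifts by +19.4 kcal/mol between electronic energy and free energy; the methyl member's shifts by +19.0 kcal/mol; that takes the difference from -0.7 kcal/mol to -1.1 kcal/mol: a change of 0.4 kcal/mol.

The count for this class covers 3,577 pairs built from 3,821 reactions: the median sizes are 18.9 kcal/mol for the shift of a reaction energy and 0.4 kcal/mol for the change of a difference; in eight pairs out of ten the change stays at 0.8 kcal/mol or less; for the 2,301 pairs that can be ranked in electronic energy, the ranking in free energy is the same in 2,071, reversed in none and too close to call in 230; this pair is one of the pairs counted for the class.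

On a further pair from this class, the difference in electronic energy is kept as the estimate in free energy, with 0.8 kcal/mol either way covering eight cases out of ten; the ranking is kept in 2,071 of 2,301 ranked pairs; single reaction energies are shifted at least twice as much, 18.9 kcal/mol against 0.4 kcal/mol in the median; agreement between the two settings is counted; the accuracy of the harmonic treatment is a separate matter.

Held against that rule, this pair's difference changes by 0.4 kcal/mol, within the rule's 0.8 kcal/mol; no ranking can be given in electronic energy; in free energy the methyl member is the lower.

How often such an estimate holds was counted on some computed cases of the class; for further cases it may hold less often.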